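What can be read off the drawing before any number is asked for? The reactant `C=[CH:6][O:5][C:7](=C)[CH2:9][NH2:2]` is a divinyl-type ether: O5 links the vinyl carbon C6 to C7, and C7 also bears a terminal methylene group through a double bond and the aminomethyl carbon C9. C9 carries the amino nitrogen N2, and H2 is one of the hydrogens on N2. The products are `C=N`, `C=C=O` and `C=C`, three molecules from one.

Which bonds have to change for that? C6-H2 forms. N2-H2 breaks, C9-C7 breaks and C6-O5 breaks. In the drawn products C9-N2 rises to a double bond and C7-O5 rises to a double bond. The reacting atoms H2, N2, C9, C7, O5 and C6 close a ring of six atoms at the saddle point.

What would one expect without a calculation? The forecaster reasoned that the nitrogen lone pair would push toward C9, that the electrons of the carbon-carbon bond would go into the ketene, and that those of the carbon-oxygen bond would pair with H2. It reasoned that the products should lie above the reactant, since an imine and a ketene were thought to be poorly stabilised. The forecaster argued that bending the enol ether and the aminomethyl group into the ring should be costly, and that an amine hydrogen would not help much. The forecaster expected H2 to sit between its two partners, with the bond to nitrogen stretched and the bond to carbon somewhat the longer of the two. The forecaster judged that the breaking bond to nitrogen would have given up more of its order than the forming bond to carbon would have gained.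

Where does H2 sit? The calculation gives a C6-H2 distance of 1.25 Å at the transition state and an N2-H2 distance of 1.33 Å. The guess that the bond to carbon would be the longer of the two did not hold. On the forming bond: the forecast of 1.40 Å for C6-H2 is 0.15 Å longer than the calculated value and counts as a hit. On the breaking bond to nitrogen: the forecast of 1.30 Å for N2-H2 is 0.03 Å shorter than the calculated value and counts as a hit.

And the two heavy-atom bonds of the ring? The calculated saddle point has a C9-C7 distance of 1.77 Å and a C6-O5 distance of 2.20 Å.

Lengths of different kinds of bond are hard to set against each other, so a common measure is needed. For that, the bond orders are of Wiberg's kind, in the IAO basis and the charges are IAO charges, at B3LYP-D3(BJ)/def2-SVP on the data set's geometries. On the hydrogen transfer: C6-H2 has made 56% of its change in bond order at the transition state, and N2-H2 has made 57% of its change in bond order. On these two bonds: the blind forecast that N2-H2 would be further along than C6-H2 at the transition state stays open: the calculation does not settle it. For the heavy-atom pair, C9-C7 has made 36% of its change in bond order at the transition state, and C6-O5 has made 76% of its change in bond order. Within that pair, at the transition state, C9-C7 is less advanced than C6-O5. Set against the hydrogen's new bond, C6-O5 is further along than C6-H2 at the transition state.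

How even is the ring as a whole? The calculation gives a synchronicity of 0.88 at the transition state, and the four forming and breaking bonds have made 56% of their change in bond order on average at the transition state. On where the saddle point stands between the two sides: the transition state is central.

Do the bonds drawn as new double bonds show it? The calculation gives a C9-N2 bond order of 1.33 at the transition state and a C7-O5 bond order of 1.54.

Only now the energies, and what has to be known about them comes with a convention: barriers are counted from the reactant as the data set optimised it on its own; unless something else is named they are given in electronic energy, in the gas phase, at B3LYP-D3/TZVP. The RGD1 data set reports no path followed from this saddle point at a DFT level; it assigned the saddle point to this reaction with a trained classifier; the energies, at B3LYP-D3/TZVP, are the set's own, and the bond orders and charges are ours, at B3LYP-D3(BJ)/def2-SVP on the set's geometries.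

How high is the climb? The calculation gives a barrier in electronic energy at B3LYP-D3/TZVP in the gas phase (above the reactant as the data set optimised it on its own) that comes to 91.1 kcal/mol. On the barrier: the blind forecast of 52.0 kcal/mol for the barrier in electronic energy at B3LYP-D3/TZVP in the gas phase (above the reactant as the data set optimised it on its own) lies 39.1 kcal/mol under the calculated value.

How do the two sides compare? The calculation gives a 27.5 kcal/mol reaction energy in electronic energy at B3LYP-D3/TZVP in the gas phase (between the molecules of the two sides, each as the data set optimised it on its own). For the way back, from three molecules to one, it gives a reverse barrier of 63.6 kcal/mol in electronic energy at B3LYP-D3/TZVP in the gas phase (above the separate products, each as the data set optimised it on its own).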